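`CO[CH2:3][C@@H:8](C#N)[O:4][CH:6]=[O:7]>>CO/[CH:3]=[CH:8]/C#N.[O:4]=[CH:6][OH:7]`

`N#C[C@H:8]([CH2:3]C(F)(F)F)[O:4][CH:6]=[O:7]>>N#C/[CH:8]=[CH:3]/C(F)(F)F.[O:4]=[CH:6][OH:7]`

The pair shown is made of two reactions of a single class: each time, from left to right as drawn, an ester pyrolysis (syn elimination of an acid from a carboxylic or carbonic ester).

One group separates the two structures: on C3, the methoxy member carries a methoxy group and the trifluoromethyl member a trifluoromethyl group. On the left-hand side of each reaction stands a single molecule, a formate ester: C8 bears the cyano group and the ester oxygen O4, and C3, joined to C8, bears the changed group and the hydrogen H3. On the right-hand side stand two molecules, an alkene and formic acid. The alkene holds C3 and C8 with the changed group and the cyano group; the acid holds O4, C6, O7 and H3. The bonds that change are the same in both members. The H3-O7 bond is new, and the H3-C3 and C8-O4 bonds are gone. C3-C8 rises to a double bond, O4-C6 rises to a double bond, and C6-O7 drops to a single bond. On both sides of each reaction, the changed group sits directly on C3, an atom whose bonds change. C8 is next to that atom, and O4, C6 and O7 lie further off.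

Only the level changes; the reaction energies stay electronic and in the gas phase; right-hand side less left-hand side, taken between the separate, relaxed molecules of the two sides: that is either member's reaction energy; two reaction energies within 1.0 kcal/mol of each other are too close to call; otherwise the more negative one is named as the lower; the same structures, those optimised at B3LYP-D3(BJ)/def2-SVP, are used at both levels. At B3LYP-D3(BJ)/def2-SVP the reaction energy of the methoxy member is 5.2 kcal/mol and that of the trifluoromethyl member 16.4 kcal/mol; the difference comes to 11.2 kcal/mol, and the lower value belongs to the methoxy member. At ωB97M-V/def2-TZVP the methoxy member shows a reaction energy of 4.4 kcal/mol, the trifluoromethyl member one of 14.8 kcal/mol; the difference comes to 10.4 kcal/mol, and the lower value belongs to the methoxy member. The trifluoromethyl member's reaction energy less the methoxy member's equals the energy of an exchange on paper, in which the trifluoromethyl member's reaction runs forwards and the methoxy member's backwards. From B3LYP-D3(BJ)/def2-SVP to ωB97M-V/def2-TZVP, -0.8 kcal/mol is the shift of the methoxy member's reaction energy and -1.6 kcal/mol that of the trifluoromethyl member's: the difference goes from +11.2 kcal/mol to +10.4 kcal/mol, a change of 0.8 kcal/mol. For this class the count runs over 202 pairs, which draw on 216 reactions: this change of level shifts a reaction energy by 1.5 kcal/mol and the difference within a pair by 0.7 kcal/mol, median sizes; in eight pairs out of ten the difference changes by at most 1.9 kcal/mol; for the 128 pairs that can be ranked at B3LYP-D3(BJ)/def2-SVP, the ranking at ωB97M-V/def2-TZVP is the same in 105, reversed in none and too close to call in 23; this pair was itself counted for the class. If a further pair from the class is to be judged, the difference at B3LYP-D3(BJ)/def2-SVP is kept as the estimate at ωB97M-V/def2-TZVP, with 1.9 kcal/mol either way covering eight cases out of ten; the ranking is kept in 105 of 128 ranked pairs; one reaction energy alone shifts by 1.5 kcal/mol in the median, at least double the 0.7 kcal/mol of a difference; the counts compare one setting with the other and give no verdict on either level. Carried over unchanged, this pair's difference would be off by 0.8 kcal/mol, within the 1.9 kcal/mol allowed; the methoxy member stays the lower member, at B3LYP-D3(BJ)/def2-SVP and at ωB97M-V/def2-TZVP.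

How often such an estimate holds was counted on some computed cases of the class; for further cases it may hold less often.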